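`C[C:5](=O)[CH:7](N)[C:1](N)=[O:2]`

Let us start with the ring. Four atoms carry the whole event: C5, C7, C1 and O2, and at the transition state they close into a ring of four atoms. We draw the amino member as `C[C:5](=O)[CH:7](N)[C:1](N)=[O:2]>>C[C:5](=O)[O:2]/[C:1](N)=[CH:7]/N` and beside it the methyl member as `C[C:5](=O)[CH:7](C)[C:1](N)=[O:2]>>C[C:5](=O)[O:2]/[C:1](N)=[CH:7]/C`. In both, the acetyl carbon C5 leaves C7 and lands on the amide oxygen O2. C5-O2 forms, and C7-C5 breaks. C1-O2 drops to a single bond. C7-C1 rises to a double bond. What comes out is an enol ester with an amino group still on C1.

Now the one change. The reactants are `C[C:5](=O)[CH:7](N)[C:1](N)=[O:2]` and `C[C:5](=O)[CH:7](C)[C:1](N)=[O:2]`. The only thing we swap is the group on C7, an amino group in one case and a methyl group in the other. That position is a reacting atom itself: C7 gives up its bond to C5 and becomes one end of the new double bond. We have several things to ask. What does the swap do to the barrier? How far has each bond come at the saddle point? How evenly do the bonds change, and where does the step end?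

We need a convention for the energies: the level is ωB97M-V/def2-TZVP//B3LYP-D3(BJ)/def2-SVP in the gas phase and the energies are given in electronic energy, unless something else is named; a barrier is counted from the minimum at the reactant end of the path. With that settled, the calculation finds that from the methyl member to the amino member the barrier in electronic energy above the minimum at the reactant end of the path at ωB97M-V/def2-TZVP//B3LYP-D3(BJ)/def2-SVP in the gas phase goes up by 1.9 kcal/mol, from 54.6 kcal/mol to 56.5 kcal/mol.

Next we look at the two saddle points, bond by bond. A word on the measure we use: the bond orders are of Wiberg's kind, in the IAO basis, at B3LYP-D3(BJ)/def2-SVP. The varied group stands on C7. The bond we ask about at this point is the one that C7 gives up. In the computed bond orders, the share of its change in bond order that C5-C7 has made at the transition state of the methyl member, 64%, and the share of its change in bond order that C7-C5 has made at the transition state of the amino member, 65%, are about the same. Then we go across the ring to the new bond at the oxygen, where the share of its change in bond order that C5-O2 has made at the transition state of the methyl member, 48%, and that at the transition state of the amino member, 51%, are about the same. Averaging over this pair of bonds, the mean share of their change in bond order that the two forming and breaking bonds have made at the transition state of the methyl member, 56%, and that at the transition state of the amino member, 58%, are about the same.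

How evenly do the changes run around the ring? On that count the synchronicity at the transition state of the methyl member, 0.86, and that at the transition state of the amino member, 0.88, are about the same. As for the place of the saddle point along the path, the transition state is central in both members.

That leaves the far end of the path, the enol esters `CC(=O)O/C(N)=C/N` and `C/C=C(\N)OC(C)=O`, each with the varied group now on the double bond. For these end points, the reaction energy in electronic energy between the minima at the two ends of the path at ωB97M-V/def2-TZVP//B3LYP-D3(BJ)/def2-SVP in the gas phase for the methyl member, 17.4 kcal/mol, is lower than that for the amino member, 20.1 kcal/mol.

One more pair of values is worth putting on the board, taken from the method that produced the geometries. The amino member has a 55.7 kcal/mol barrier in electronic energy above the minimum at the reactant end of the path at B3LYP-D3(BJ)/def2-SVP in the gas phase for the amino member. The methyl member has a 52.9 kcal/mol barrier in electronic energy above the minimum at the reactant end of the path at B3LYP-D3(BJ)/def2-SVP in the gas phase for the methyl member.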